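`COCC[CH2:8][c:4]1[n:7][o:3][c:5](=O)[o:6]1>>COCC[CH2:8][N:7]=[C:4]=[O:6].O=[C:5]=[O:3]`

`CC(=O)C[CH2:8][c:4]1[n:7][o:3][c:5](=O)[o:6]1>>CC(=O)C[CH2:8][N:7]=[C:4]=[O:6].O=[C:5]=[O:3]`

Read from left to right, both reactions drawn here are of one class: each is a loss of carbon dioxide from a dioxazolone to an isocyanate (the Lossen type).

The methoxymethyl member and the acetyl member differ at one place: a methoxymethyl group stands in the one, an acetyl group in the other. In the methoxymethyl member, the group's methylene carbon is bonded to an ether oxygen that bears a methyl group; in the acetyl member, the group's carbonyl carbon bears a methyl group and a doubly bonded oxygen. Each reactant holds a five-membered ring of two carbons, one nitrogen and two oxygens. Around that ring the atoms run C4, N7, O3, C5, O6 and back to C4, and C5 also carries a carbonyl oxygen. On C4 stands a chain of two methylene carbons, C8 and an unlabelled one, and the chain ends in the varied group. In both reactions C8-N7 forms, while C8-C4, N7-O3 and C5-O6 break. C4-O6 rises to a double bond, and O3-C5 rises to a double bond. The varied group sits on the unlabelled methylene, next to C8, and none of its own bonds forms or breaks. The drawn products are carbon dioxide, built from C5, O3 and the carbonyl oxygen of C5, and an open-chain isocyanate, with N7, C4 and O6 in a row on C8 and the varied group still on its methylene.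

The numbers compared are electronic energies in the gas phase; a gap is called only where it is larger than 1.0 kcal/mol; the zero of both barriers is the reactant at its lowest located minimum; the geometries come from B3LYP-D3(BJ)/def2-SVP for both levels. At B3LYP-D3(BJ)/def2-SVP one finds a barrier of 38.7 kcal/mol for the methoxymethyl member and of 39.7 kcal/mol for the acetyl member: the two lie 1.0 kcal/mol apart, too close to call. At ωB97M-V/def2-TZVP the barrier is 41.5 kcal/mol for the methoxymethyl member and 43.0 kcal/mol for the acetyl member: the methoxymethyl member has the lower barrier, by 1.5 kcal/mol. From B3LYP-D3(BJ)/def2-SVP to ωB97M-V/def2-TZVP the methoxymethyl member's barrier moves by +2.8 kcal/mol and the acetyl member's by +3.3 kcal/mol: the gap (the acetyl member's barrier less the methoxymethyl member's) goes from +1.0 kcal/mol to +1.5 kcal/mol and so moves by 0.5 kcal/mol. Across 269 counted pairs of 190 reactions in this class, the sizes of the moves have these medians: 3.3 kcal/mol for a barrier, 0.3 kcal/mol for a gap; for eight of ten gaps the move is 0.7 kcal/mol or less; the order that is called at B3LYP-D3(BJ)/def2-SVP, in 63 pairs, stands at ωB97M-V/def2-TZVP in 34, is turned round in 1 and is too close to call in 28; this pair is among those counted. Should a further pair of this class come up, the gap at B3LYP-D3(BJ)/def2-SVP carries over to ωB97M-V/def2-TZVP as it is, within 0.7 kcal/mol in eight cases of ten; a barrier by itself moves by 3.3 kcal/mol in the median, at least twice as far as a gap (0.3 kcal/mol); what is counted is what the change of level does to a pair's gap, not the error of either level. Here the gap moves by 0.5 kcal/mol, which is within the allowance of 0.7 kcal/mol; and an order that cannot be called at B3LYP-D3(BJ)/def2-SVP is called at ωB97M-V/def2-TZVP: the lower barrier is the methoxymethyl member's.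

How often such an estimate holds was counted on some computed cases of the class; for further cases it may hold less often.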